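For the step `N(S(=O)(c1ccc(cc1)C)=O)C(N(C[CH:9]=[CH2:8])c1cc(Cl)c(c([c:6]1)F)Cl)=O>>[CH2:8]1[c:6]2c(cc(Cl)c(Cl)c2F)N(C(NS(=O)(c2ccc(cc2)C)=O)=O)C[CH:9]1`, how long is C8-C6 at the saddle point, and how high is the barrier?

On the benzene ring, the radical carbon C6 stands between the fluorine-bearing carbon and the nitrogen-bearing carbon. That nitrogen carries the allyl group, with C9 as its inner alkene carbon and C8 as its terminal methylene end. The same nitrogen also carries a carbonyl group, which links it to the sulfonyl-bearing nitrogen. C8-C6 forms and C8-C9 becomes a single bond, and the unpaired electron comes to lie on C9. The change drawn is an attack of an aryl radical on an allyl group that makes a six-membered ring.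

The forecaster reasoned that the aryl radical would be very reactive and the step strongly exothermic. It concluded that the transition state should be early, with a long forming bond and a small intrinsic barrier. The forecaster argued that the neighbouring fluorine might lower the barrier slightly through induction. The forecaster thought the main cost would lie in geometry. Reaching C8 should require the chain to fold and the approach angle to distort, and that should make the closure harder than an unstrained addition. The forecaster expected the tether to make the forming bond slightly shorter than in an intermolecular addition.

The optimised saddle point has C8-C6 at 2.37 Å at the saddle point. The forecast of 2.30 Å for C8-C6 ended up 0.07 Å too short. Across the alkene unit, the calculation yields C8-C9 at 1.32 Å at the start of the path, a C8-C9 distance of 1.34 Å at the saddle point and a C8-C9 distance of 1.49 Å in the path's last minimum.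

How high is the climb to this structure? The zero is the minimum at the start of the path, with gas-phase electronic energy. The geometries and energies rest on OrbMol v2 (a neural network potential). The closure faces a barrier that comes to 2.1 kcal/mol. The blind guess of 7.0 kcal/mol for the barrier lay 4.9 kcal/mol too high. The step as a whole shows a reaction energy that comes to -42.5 kcal/mol between the two end minima. The path began from one initial conformer. The potential stands in for ωB97M-V in def2-TZVPD.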